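Dear colleague, the bonds come first, and this drawing sets them out: `CCN1CCC(Cc2ccc([C:6](CCN(C)C)=[O:5])cc2)CC1.[MnH:4]<-1<-2(<-[NH:7](CC[P:2]2(C)C)CC[P:8]1(C)C)(<-[C-]#[O+])<-[C-]#[O+]>>CCN1CCC(Cc2ccc([C@H:6](CCN(C)C)[O-:5])cc2)CC1.[Mn+:4]<-1<-2(<-[C-]#[O+])(<-[C-]#[O+])<-[P:2](C)(CC[NH:7]1CC[P:8]2(C)C)C`

In the drawing C6-H4 forms while Mn4-H4 breaks. The step is the shift of a hydride from a pincer complex of manganese to a carbonyl group, as far as the ion pair. At the start Mn4 bears two carbon monoxide ligands and an amine pincer with two dimethylphosphino arms. H4 sits on Mn4, and H7 sits on N7 of the pincer. The two molecules form a single complex at the start. The ketone, C6 with O5, stands between a benzene ring and a chain ending in a dimethylamino group, and the ring also carries, through a methylene link, a piperidine with an ethyl group on its nitrogen. The source of the coordinates and energies is OrbMol v2, a neural network potential. The complex was taken as a singlet throughout.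

The forecaster was given the drawing, the kind of step, the method and a note on the starting form, but no number. The forecaster judged that the electron-rich phosphino arms and the neutral amine made H4 fairly hydridic, with the carbon monoxide ligands tempering that push, and it expected little steric trouble from the methyl groups on phosphorus. It rated C6 only moderately electrophilic, an aryl ketone carbon whose ring bears an electron-releasing alkyl group and which had to give up part of its conjugation as it pyramidalised. It set aside the remote basic amines as having little direct part. It reasoned that H7 would hydrogen-bond to O5 as charge built there, steadying the saddle point without moving across. It expected the separation of charge to cost energy, with the tight contact pair and that hydrogen bond paying back much of the cost. It placed the barrier only a little above the end of the step, judging that collapse to the ion pair was nearly complete by the saddle point. It also reasoned that an uphill step implied a somewhat late saddle point, with Mn4-H4 well stretched and C6-H4 already well closed.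

Now for what the calculation found. OrbMol v2 approximates ωB97M-V/def2-TZVPD, and a small network taught at that level on similar steps corrected the electronic energies. Zero-point energy is left out of the electronic energies, and a hydrogen moves in this step. Gas-phase electronic energy is meant, counted from the first minimum. The calculation gave a climb of 9.4 kcal/mol to the saddle point. One conformer and arrangement of the partners was followed, and a lower one is not ruled out. The forecast of 14.0 kcal/mol for the barrier lay 4.6 kcal/mol too high. The step ends 6.1 kcal/mol above its start. The guess for end minus start, 9.0 kcal/mol, lay 2.9 kcal/mol too high.

Next come the distances around the moving hydrogen. At the top of the barrier C6-H4 measures 1.63 Å. For C6-H4 at the transition state the guess stood at 1.50 Å, 0.13 Å too short. At the top of the barrier Mn4-H4 comes to 1.71 Å. The forecast of 1.78 Å for Mn4-H4 at the transition state lay 0.07 Å too long. The angle Mn4-H4-C6 is 152° at the top of the barrier. On the pincer and the ketone, the picture is this. O5···H7 measures 1.72 Å at the top of the barrier, and N7-H7 is 1.03 Å at the top of the barrier. O5-C6 is 1.25 Å at the top of the barrier. Mn4-N7 is 2.14 Å at the top of the barrier, and at the top of the barrier Mn4-P8 reads 2.27 Å. At the top of the barrier Mn4-P2 reads 2.25 Å. No bond lengths are given for the start and the end, as too few were checked.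

In the final form O5 carries the negative charge as an alkoxide and Mn4 carries the positive charge, with the pincer and both carbon monoxide ligands still in place. The step ends at an ion pair, in which O5 is held by H7 on N7. At the end H4 still bridges to Mn4, a contact that is not drawn.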